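`c1coc([C@@H:2]([CH:9]=[CH2:8])[S:5][C:4]#[N:6])c1`

Which groups sit on the reacting atoms? C2 bears a hydrogen, a furan ring, a vinyl group made of C9 and C8, and the sulfur S5. S5 carries the cyano group, C4 and N6. C8 is a methylene end with no substituent. The step as drawn is `c1coc([C@@H:2]([CH:9]=[CH2:8])[S:5][C:4]#[N:6])c1>>c1coc(/[CH:2]=[CH:9]\[CH2:8][N:6]=[C:4]=[S:5])c1`.

As drawn, from left to right, this step is a [3,3]-sigmatropic rearrangement of an allylic cyanate or thiocyanate to an isocyanate or isothiocyanate.

What must change? The N6-C8 bond forms and the S5-C2 bond breaks. C2-C9 rises to a double bond, C9-C8 drops to a single bond, C4-N6 drops to a double bond, and C4-S5 rises to a double bond. At the transition state the reacting atoms form a ring of six atoms.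

How high should the barrier be? The forecaster reasoned that the furan ring on C2 should help the step. It expected that ring to stabilize partial positive character at C2 in the transition state. The barrier should then lie below that of a plain allyl thiocyanate.

And how far should the energy fall overall? The forecaster argued that the new C2-C9 double bond would be conjugated with the furan ring. It reasoned that a carbon-nitrogen bond to an alkyl group would be stronger than the carbon-sulfur bond it replaced, so the product should lie downhill.

For the energies, what follows is electronic energy at ωB97M-V/def2-TZVP on geometries from B3LYP-D3(BJ)/def2-SVP in the gas phase, with each barrier counted from the reactant at its lowest located minimum, wherever nothing else is named. The calculation arrives at a barrier that comes to 22.7 kcal/mol above the reactant at its lowest located minimum, in electronic energy at ωB97M-V/def2-TZVP//B3LYP-D3(BJ)/def2-SVP in the gas phase. The blind forecast of 22.0 kcal/mol for the barrier in electronic energy above the reactant at its lowest located minimum at ωB97M-V/def2-TZVP//B3LYP-D3(BJ)/def2-SVP in the gas phase was 0.7 kcal/mol too low, which counts as a hit.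

What do the other kinds of energy make of this saddle point? Zero-point energy is the vibrational energy that a molecule keeps even in its lowest state. Counting it yields a barrier that comes to 22.7 kcal/mol above the reactant at its lowest located minimum, in electronic energy with zero-point energy at ωB97M-V/def2-TZVP//B3LYP-D3(BJ)/def2-SVP in the gas phase. Enthalpy comes next, with a barrier that comes to 22.1 kcal/mol above the reactant at its lowest located minimum, in enthalpy at ωB97M-V/def2-TZVP//B3LYP-D3(BJ)/def2-SVP in the gas phase. The step to free energy brings a barrier that comes to 23.9 kcal/mol above the reactant at its lowest located minimum, in free energy (harmonic, 1 atm) at ωB97M-V/def2-TZVP//B3LYP-D3(BJ)/def2-SVP in the gas phase. The treatment of the low modes gives a barrier that comes to 23.5 kcal/mol above the reactant at its lowest located minimum, in free energy (low modes after Grimme, 1 atm) at ωB97M-V/def2-TZVP//B3LYP-D3(BJ)/def2-SVP in the gas phase.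

The standard state is the last thing to vary, and here the calculation holds a barrier that comes to 23.9 kcal/mol above the reactant at its lowest located minimum, in free energy (harmonic, 1 M) at ωB97M-V/def2-TZVP//B3LYP-D3(BJ)/def2-SVP in the gas phase. Its counterpart is a barrier that comes to 23.5 kcal/mol above the reactant at its lowest located minimum, in free energy (low modes after Grimme, 1 M) at ωB97M-V/def2-TZVP//B3LYP-D3(BJ)/def2-SVP in the gas phase.

Where does the step lead? It ends in a reaction energy that comes to -8.6 kcal/mol between the reactant and the product, each at its lowest located minimum, in electronic energy at ωB97M-V/def2-TZVP//B3LYP-D3(BJ)/def2-SVP in the gas phase. The blind forecast of -11.0 kcal/mol for the reaction energy in electronic energy between the reactant and the product, each at its lowest located minimum at ωB97M-V/def2-TZVP//B3LYP-D3(BJ)/def2-SVP in the gas phase was 2.4 kcal/mol too low. The path itself has a reaction energy that comes to -9.7 kcal/mol between the minima at the two ends of the path, in electronic energy at ωB97M-V/def2-TZVP//B3LYP-D3(BJ)/def2-SVP in the gas phase. Beside it stands a reaction energy that comes to -19.4 kcal/mol between the minima at the two ends of the path, in electronic energy at B3LYP-D3(BJ)/def2-SVP in the gas phase.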